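`CC(C)(C)[N:7]=[N+:4]=[N-:2].CO/[CH:1]=[CH:9]/C`

Look at the bonds that have to be made, N7-C9 and N2-C1, and read them off the reaction as drawn: `CC(C)(C)[N:7]=[N+:4]=[N-:2].CO/[CH:1]=[CH:9]/C>>CO[C@@H:1]1[N:2]=[N:4][N:7](C(C)(C)C)[C@H:9]1C`. On the left you have two molecules. In the azide, `CC(C)(C)[N:7]=[N+:4]=[N-:2]`, three nitrogens stand in a chain: N7 carries the tert-butyl group, N4 in the middle carries the formal plus charge, and N2 at the end carries the formal minus charge. In the alkene, `CO/[CH:1]=[CH:9]/C`, C1 carries the methoxy group, C9 carries the methyl group, and the two carbons share a double bond. Now go to the right-hand side, `CO[C@@H:1]1[N:2]=[N:4][N:7](C(C)(C)C)[C@H:9]1C`. You see N7 bonded to C9 and N2 bonded to C1, and C1, N2, N4, N7 and C9 stand in a ring of five atoms. C9-C1 drops to a single bond. N7-N4 drops to a single bond as well. N2 and N4 are drawn with a double bond on both sides of the arrow. The formal charges are gone from the right-hand side. The tert-butyl group stays on N7, the methoxy group on C1 and the methyl group on C9.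

The step drawn here, read from left to right, is a 1,3-dipolar cycloaddition of an azide to an alkene.

A drawing gives you the bonds and stops there. For the energies and the sequence, you walk the path with the calculation, from the reactant end to the product end. Two conventions come along with you. Unless something else is named, barriers are counted from the complex of the two partners and given in electronic energy, in the gas phase, at B3LYP-D3(BJ)/def2-SVP. Also, bond orders are Wiberg bond orders in the IAO basis and charges are IAO charges.

Put your finger on N7-C9 and N2-C1. 27% of the way along the stretch of the path in which the bonds change, the electronic energy at B3LYP-D3(BJ)/def2-SVP in the gas phase lies 19.7 kcal/mol above the complex of the two partners; N7-C9 measures 2.28 Å (bond order 0.19), N2-C1 measures 2.32 Å (0.19).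

Where does the transition state lie? The transition state is reached at 41% of the stretch of the path in which the bonds change. At that saddle point the calculation gives a barrier of 21.9 kcal/mol above the complex of the two partners, in electronic energy at B3LYP-D3(BJ)/def2-SVP in the gas phase. Right beside it stands a barrier of 25.6 kcal/mol above the complex of the two partners, in electronic energy at ωB97M-V/def2-TZVP//B3LYP-D3(BJ)/def2-SVP in the gas phase.

How far have the two forming bonds come at that point? Early or late is judged here by the bond orders: on average the two forming bonds have come 36% of their way at the transition state (early under 40%, late over 60%), which makes it early; the place on the way, in per cent of the stretch, is a second measure. And is one of the two in front of the other there? N2-C1 and N7-C9 are about equally far along at the transition state. Do the two new bonds change together or one after the other along the path? Along the path N2-C1 and N7-C9 change together. The path runs in one stage.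

Now take the descent and read N7-C9 and N2-C1 once more. 75% of the way along the stretch of the path in which the bonds change, the electronic energy at B3LYP-D3(BJ)/def2-SVP in the gas phase lies 7.4 kcal/mol above the complex of the two partners; N7-C9 measures 1.82 Å (bond order 0.74), N2-C1 measures 1.79 Å (0.75).

From the point at 75% of that stretch the energy has 27.6 kcal/mol yet to fall to the minimum at the product end of the path. The calculation gives a reaction energy of -20.2 kcal/mol between the minima at the two ends of the path, in electronic energy at B3LYP-D3(BJ)/def2-SVP in the gas phase.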